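A: The step is drawn as `C/[C:9]([C:3](Cl)=[CH2:6])=[CH:5]/[CH3:4]>>C/[C:9](=[C:3](\Cl)[CH3:6])[CH:5]=[CH2:4]`. H4 starts on C4, a methyl carbon bonded to C5, and it ends on C6, a methylene end bonded to C3. C3 carries the chlorine. C9 stands between C5 and C3 and carries a methyl group.

B: Which bonds have to change?

A: H4-C4 breaks and H4-C6 forms. C4-C5 rises to a double bond, and so does C9-C3. C5-C9 drops to a single bond, and so does C3-C6. As drawn, from left to right, this step is a [1,5]-sigmatropic hydrogen shift.

B: What would one expect for the climb from these structures alone?

A: The forecaster reasoned that the chlorine would perturb the pi system only somewhat. It expected a barrier close to that of the unsubstituted parent diene. The methyl group on C9 might lower that a little by holding the diene in its reactive geometry. The forecaster argued that a hydrogen bridging two carbons should be costly.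

B: And the balance between the two ends?

A: The forecaster judged the total alkyl substitution comparable on both sides. It expected the more substituted internal double bond to gain some stability. The forecaster thought that the chlorine, the methyl group on C9 and the vinyl group would offset part of that gain. The step should then be nearly thermoneutral and slightly downhill.

B: So how high is the climb?

A: Unless something else is named, an energy here is an electronic energy at ωB97M-V/def2-TZVP on geometries from B3LYP-D3(BJ)/def2-SVP in the gas phase and a barrier is counted from the reactant at its lowest located minimum. The calculation gives a 38.0 kcal/mol barrier at ωB97M-V/def2-TZVP//B3LYP-D3(BJ)/def2-SVP in the gas phase, in electronic energy, above the reactant at its lowest located minimum. On the climb, the blind forecast of 36.0 kcal/mol for the barrier in electronic energy above the reactant at its lowest located minimum at ωB97M-V/def2-TZVP//B3LYP-D3(BJ)/def2-SVP in the gas phase turned out 2.0 kcal/mol too low, which counts as a hit.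

B: And counted from the minimum at the reactant end of the path?

A: That count comes to a 38.0 kcal/mol barrier at ωB97M-V/def2-TZVP//B3LYP-D3(BJ)/def2-SVP in the gas phase, in electronic energy, above the minimum at the reactant end of the path.

B: What do other levels give on the same structures?

A: Level after level on the same structures (the saddle point and the minima on both sides, from B3LYP-D3(BJ)/def2-SVP), the barrier in electronic energy above the reactant at its lowest located minimum in the gas phase reads 33.4 kcal/mol at B3LYP-D3(BJ)/def2-SVP, 37.3 kcal/mol at M06-2X/6-31G(d), 32.7 kcal/mol at PBE0-D3(BJ)/def2-TZVP, 36.1 kcal/mol at ωB97X-D/def2-SVP and 38.0 kcal/mol at ωB97M-V/def2-TZVP.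

B: And each shift, taken on its own?

A: In electronic energy in the gas phase, the change from B3LYP-D3(BJ)/def2-SVP to M06-2X/6-31G(d)//B3LYP-D3(BJ)/def2-SVP raises the barrier, counted from the reactant at its lowest located minimum, by 3.9 kcal/mol. Next, in electronic energy in the gas phase, the change from B3LYP-D3(BJ)/def2-SVP to ωB97X-D/def2-SVP//B3LYP-D3(BJ)/def2-SVP raises the barrier, counted from the reactant at its lowest located minimum, by 2.7 kcal/mol. Then, in electronic energy in the gas phase, the change from B3LYP-D3(BJ)/def2-SVP to PBE0-D3(BJ)/def2-TZVP//B3LYP-D3(BJ)/def2-SVP moves the barrier, counted from the reactant at its lowest located minimum, by 0.7 kcal/mol: the two values count as about the same.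

B: What do the continuum solvents do to the climb?

A: At B3LYP-D3(BJ)/def2-SVP, in electronic energy, a conductor-like polarizable continuum model of acetonitrile in place of the gas phase moves the barrier, counted from the reactant at its lowest located minimum, by 0.1 kcal/mol: the two values count as about the same. With the second model of that solvent, at B3LYP-D3(BJ)/def2-SVP, in electronic energy, the SMD (solvation model based on density) continuum model of acetonitrile in place of the gas phase moves the barrier, counted from the reactant at its lowest located minimum, by 0.3 kcal/mol: the two values count as about the same. Turning to the other solvent, at B3LYP-D3(BJ)/def2-SVP, in electronic energy, a conductor-like polarizable continuum model of toluene in place of the gas phase moves the barrier, counted from the reactant at its lowest located minimum, by 0.0 kcal/mol: the two values count as about the same. Its second model completes the set: at B3LYP-D3(BJ)/def2-SVP, in electronic energy, the SMD (solvation model based on density) continuum model of toluene in place of the gas phase moves the barrier, counted from the reactant at its lowest located minimum, by 0.2 kcal/mol: the two values count as about the same.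

B: Where does the step lead?

A: The path ends with a 0.0 kcal/mol reaction energy at ωB97M-V/def2-TZVP//B3LYP-D3(BJ)/def2-SVP in the gas phase, in electronic energy, between the minima at the two ends of the path. The geometry's own level gives a -0.1 kcal/mol reaction energy at B3LYP-D3(BJ)/def2-SVP in the gas phase, in electronic energy, between the minima at the two ends of the path. The calculation also has a -1.9 kcal/mol reaction energy at ωB97M-V/def2-TZVP//B3LYP-D3(BJ)/def2-SVP in the gas phase, in electronic energy, between the reactant and the product, each at its lowest located minimum. The blind forecast of -1.5 kcal/mol for the reaction energy in electronic energy between the reactant and the product, each at its lowest located minimum at ωB97M-V/def2-TZVP//B3LYP-D3(BJ)/def2-SVP in the gas phase turned out 0.4 kcal/mol too high, which counts as a hit.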